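How high is the barrier for this step, and how close can someone come who sees only the structures?

Let us begin with what the forecaster could see, and what not. It had the reaction as drawn, `[C@@H]1(O[C@H]([C@@H]([C@@H]1O)O)n1ccc(=O)[nH]c1=O)[C@@H](N(C([C@@H]([NH2+:3][C@@:11]([O-:6])(Oc1ccccc1)C)C)=O)C)C(O)=O.c1ccc[nH:9][c:2]1=[O:1]>>O=C(N(C)[C@H]([C@H]1O[C@@H](n2ccc([nH]c2=O)=O)[C@@H]([C@@H]1O)O)C(O)=O)[C@@H]([NH:3][C@@:11](C)([OH:6])Oc1ccccc1)C.[OH:1][c:2]1[n:9]cccc1`, and the list of bonds that change. It had no number from the calculation.

Read the drawing with care. On the left, N3 of the substrate carries H3 and a positive charge, O6 carries a negative charge, and N9 of the pyridone carries H9. C11 bears four groups: N3, O6, a methyl group and a phenoxy group. The pyridone ring has six atoms. In that molecule C2 bears O1 and sits next to N9. On the right, the former H9 sits on O6 and the former H3 sits on O1. So O6-H9 and H3-O1 form, and N3-H3 and N9-H9 break.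

The change drawn is a proton relay by way of 2-pyridone which converts a zwitterionic tetrahedral adduct into the neutral one.

Here is how the forecaster reasoned. The forecaster reasoned that an adduct with adjacent positive and negative centres would be very poorly stabilised. It expected the alkoxide oxygen O6 to be a far stronger base than the pyridone nitrogen anion and to pull H9 with almost no resistance. The forecaster argued that the transition state should be early and low. The forecaster assumed that little reorganisation would be needed. The forecaster pictured H9 roughly in the middle between N9 and O6 at the saddle. It thought N3-H3 should stretch only slightly, because O1 would gain basicity only once H9 had left. The forecaster judged that the adduct would barely survive as a minimum. It reasoned that the remaining cost would come from the loss of amide-like stabilisation in the pyridone and from the shift of the heavy atoms.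

Now for the calculation.

The source of energies and coordinates is OrbMol v2, a neural network potential. Gas-phase electronic energy is meant, measured from the minimum on the reactant side, unless noted; at the reactant end the molecules lie together as a single complex.

Set the two sides against each other and the computation shows a reaction energy that comes to -5.9 kcal/mol from one end of the path to the other, with the products still together as one complex. The step itself faces a 4.0 kcal/mol barrier. The blind guess of 2.0 kcal/mol for the barrier lies 2.0 kcal/mol under the calculated value. One starting conformer underlies the barrier.

What does the saddle point look like? Begin with the two bonds that form. O6-H9 at the transition state, 1.17 Å, is shorter than H3-O1, 1.43 Å. The computed products carry O6-H9 at 0.99 Å at the product end of the path and H3-O1 at 0.99 Å in the path's last minimum.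

Lengths are one measure, and bond orders are another. Bond orders are Wiberg values, computed with GFN2-xTB. The saddle point has O6-H9 with a bond order of 0.49 in the transition structure and H3-O1 with a bond order of 0.23. The two bonds that break appear there with N3-H3 with a bond order of 0.65 and N9-H9 with a bond order of 0.38. Around the heavy atoms the same structure has C11-O6 with a bond order of 1.16, N3-C11 with a bond order of 0.82 and O1-C2 with a bond order of 1.37.

That leaves the lengths of the two breaking bonds. Take N3-H3 on the substrate. The optimised structures have N3-H3 of length 1.05 Å at the reactant end of the path and N3-H3 at 1.13 Å in the transition structure. The forecast of 1.10 Å for N3-H3 is 0.03 Å shorter than the calculated value.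

The bond on the pyridone is the other one to ask about. Here the computation shows N9-H9 measuring 1.05 Å at the path's start and N9-H9 at 1.33 Å at the saddle point. The guess of 1.22 Å for N9-H9 is 0.11 Å shorter than the calculated value. The potential was fitted to ωB97M-V with def2-TZVPD. One shift fitted to DFT on like steps lowered the energy of the saddle point by three tenths of a kcal/mol.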